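Notes on this step: `c1c(CN[C@@H]2[CH2:3][C@H](C(Nc3sc4c(ccc(c4)NC(=O)C4CCCC4)n3)=O)CCC2)ccc2c1cccn2.C1(=O)c2ccccc2C(=O)[N:4]1[O:1]>>C1C(CCC1)C(Nc1ccc2nc(NC([C@@H]3CCC[C@H](NCc4cc5cccnc5cc4)[CH:3]3)=O)sc2c1)=O.c1cccc2c1C([N:4]([OH:1])C2=O)=O`.

First thought on seeing these structures: the oxygen of the phthalimide oxyl should take H3 off the ring carbon C3 and leave a secondary carbon radical. The forecaster was shown the structures, the changing bonds, the method and what was asked, and no number. It reasoned that C3 had no direct activation. It reasoned that neither the amide nor the amine could delocalise the new radical, since both were one atom away. The forecaster judged their effect to be mainly inductive. It argued that the electrophilic oxyl radical would prefer electron-rich carbon-hydrogen bonds. The neighbouring amide and amine nitrogen should then raise the barrier a little compared with plain cyclohexane.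

Then the forecaster reasoned that the new oxygen-hydrogen bond in the hydroxy imide would be weaker than an unactivated secondary carbon-hydrogen bond. That should make the step clearly endothermic. It expected a somewhat late transition state with H3 substantially transferred. It guessed a length for C3-H3 and one for H3-O1 to suit such a transition state.

The barrier should cover the endothermicity plus an intrinsic part for moving hydrogen between carbon and oxygen. The forecaster assumed that the large substrate could hold the imide in stabilising contacts. Some of that contact should be lost when the oxyl oxygen reaches the ring methylene, and this would add to the barrier. The forecaster concluded on a single figure for the barrier.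

Now the calculation. The drawing shows a hydrogen atom transfer to the phthalimide N-oxyl radical. Both energies and geometries stem from OrbMol v2, a neural network potential. The potential imitates ωB97M-V/def2-TZVPD. A small network trained on similar steps at the potential's target DFT level corrected the electronic energies. Barriers count from the partners' complex, as gas-phase electronic energy.

Bonds come first, with C3-H3 breaking and H3-O1 forming between the two sides. The reactant has a C3-H3 separation of 1.09 Å at the start of the path. The saddle point has C3-H3 measuring 1.33 Å in the transition state, and the guess of 1.31 Å for C3-H3 turned out 0.02 Å too short. On the oxygen side, the optimised saddle point shows H3-O1 measuring 1.20 Å at the saddle. The guess of 1.20 Å for H3-O1 proved right to the printed digit. The product has an H3-O1 distance of 0.97 Å in the path's last minimum. Over on the imide, the three pictures give N4-O1 of length 1.25 Å at the path's start, an N4-O1 distance of 1.33 Å in the transition structure and an N4-O1 distance of 1.37 Å at the product end of the path.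

Now the energies. Across the step the computation returns a 17.4 kcal/mol reaction energy, from one end of the path to the other, where the products stay together as one complex. For the climb itself it gives an activation barrier of 31.6 kcal/mol, and the blind guess of 18.0 kcal/mol for the barrier turned out 13.6 kcal/mol too low. One conformer and arrangement of the partners was followed, and a lower one may exist. The electronic energies contain no zero-point energy, and a hydrogen moves in this step. A hydrogen bond that is not drawn joins a hydrogen on nitrogen that stays on its atom to a carbonyl oxygen (two bonds from N4) at the start and at the end.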